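Start with what is drawn, and trust nothing else yet. In `N#CC[N:2]=[N+:5]=[N-:1]` the azide nitrogen N2 carries a cyanomethyl group, a methylene with a cyano group on it, while N5 stands in the middle of the azide chain and N1 is its terminal nitrogen. In `[CH2:4]=[CH:7]CC(C)C` the alkene carbon C7 carries an isobutyl group and C4 is a bare methylene end. The product `CC(C)C[C@@H:7]1[CH2:4][N:1]=[N:5][N:2]1CC#N` has a ring of five atoms, N2, N5, N1, C4 and C7, with the cyanomethyl group still on N2 and the isobutyl group still on C7. Two bonds form, N2-C7 and N1-C4, and C7-C4 drops to a single bond, as does N2-N5.

The step drawn here, read from left to right, is a 1,3-dipolar cycloaddition of an azide to an alkene.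

How high is the barrier of this step? A sceptic wants to know first what the word refers to: there is one saddle point, but which number belongs to it? Counted from what, in what kind of energy, and what happens to the number as each term is brought in? A convention has to come before any figure: energies are given in electronic energy at ωB97M-V/def2-TZVP//B3LYP-D3(BJ)/def2-SVP in the gas phase, unless something else is named, and a barrier is counted from the separated molecules. On that convention the saddle point carries a 17.9 kcal/mol barrier in electronic energy above the separated molecules at ωB97M-V/def2-TZVP//B3LYP-D3(BJ)/def2-SVP in the gas phase.

Is a bare electronic figure enough? Zero-point motion is the next term to ask about. The calculation gives the step a 19.2 kcal/mol barrier in electronic energy with zero-point energy above the separated molecules at ωB97M-V/def2-TZVP//B3LYP-D3(BJ)/def2-SVP in the gas phase. What does the passage to enthalpy do? Going from electronic energy to enthalpy at B3LYP-D3(BJ)/def2-SVP in the gas phase moves the barrier, counted from the separated molecules, by 0.7 kcal/mol, which counts as about the same. That leaves an 18.6 kcal/mol barrier in enthalpy above the separated molecules at ωB97M-V/def2-TZVP//B3LYP-D3(BJ)/def2-SVP in the gas phase.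

Does free energy alter the matter? Going from electronic energy to free energy (harmonic, 1 atm) at B3LYP-D3(BJ)/def2-SVP in the gas phase raises the barrier, counted from the separated molecules, by 14.0 kcal/mol. This gives a 32.0 kcal/mol barrier in free energy (harmonic, 1 atm) above the separated molecules at ωB97M-V/def2-TZVP//B3LYP-D3(BJ)/def2-SVP in the gas phase.

Can every soft vibration be trusted as a harmonic oscillator? One alternative is on hand. The treatment of low modes after Grimme gives each vibration an entropy between that of a harmonic oscillator and that of a free rotor, the softer the vibration the closer to the rotor, and keeps zero-point energy and enthalpy harmonic. Applied here, going from electronic energy to free energy (low modes after Grimme, 1 atm) at B3LYP-D3(BJ)/def2-SVP in the gas phase raises the barrier, counted from the separated molecules, by 14.9 kcal/mol. The saddle point then has a 32.8 kcal/mol barrier in free energy (low modes after Grimme, 1 atm) above the separated molecules at ωB97M-V/def2-TZVP//B3LYP-D3(BJ)/def2-SVP in the gas phase.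

One question remains: which standard state is meant? A molar standard state is the other choice on hand. The calculation arrives at a 30.1 kcal/mol barrier in free energy (harmonic, 1 M) above the separated molecules at ωB97M-V/def2-TZVP//B3LYP-D3(BJ)/def2-SVP in the gas phase. With the soft vibrations treated as above, going from electronic energy to free energy (low modes after Grimme, 1 M) at B3LYP-D3(BJ)/def2-SVP in the gas phase raises the barrier, counted from the separated molecules, by 13.0 kcal/mol. The final figure for the same saddle point is a 30.9 kcal/mol barrier in free energy (low modes after Grimme, 1 M) above the separated molecules at ωB97M-V/def2-TZVP//B3LYP-D3(BJ)/def2-SVP in the gas phase.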